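Look at the drawing with me: `C[C:2]#[N+:9][CH-:7]/[C:6](C)=[N:8]/c1ccc([N+](=O)[O-])cc1>>C[c:2]1[n:9][cH:7][c:6](C)[n:8]1-c1ccc([N+](=O)[O-])cc1`. Start with the groups. C2 carries a methyl group and a triple bond to N9, and N9 bears a formal plus charge. N9 is joined to C7, a carbon with one hydrogen and a formal minus charge. C7 is joined to C6, which carries another methyl group and a double bond to N8. N8 carries the nitrophenyl ring. So each end of this open chain has a substituent: methyl on C2, the nitrophenyl ring on N8.

The step drawn here, read from left to right, is a ring closure of a C-imidoyl nitrile ylide to an imidazole.

What has to change? The product is a five-membered ring. One bond forms, C2-N8, and no bond breaks. Around the chain the drawing is rewritten as well. C6-N8 drops to a single bond. C7-C6 rises to a double bond. C2-N9, triple in the drawing, ends as a ring bond.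

That leaves you with questions. How far apart are C2 and N8 at the saddle point? How much of the new bond exists there? Have the bonds of the chain begun to shift? Has the charge on either end moved?

Take them in turn. The bond orders are of Wiberg's kind, in the IAO basis and the charges are IAO charges, at B3LYP-D3(BJ)/def2-SVP. For the distance, the calculation shows C2-N8 at 2.63 Å at the transition state, against C2-N8 at 1.39 Å at the product end of the path. And the new bond itself? The optimised structure has C2-N8 with a bond order of 0.15 at the transition state, and C2-N8 has made 7% of its change in bond order.

Now the bonds of the chain, the ones the drawing rewrites. Here you find C7-C6 with a bond order of 1.23, C2-N9 with a bond order of 2.20 and C6-N8 with a bond order of 1.58.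

What about the two atoms that are closing on each other? The carbon end shows C2 with a charge of 0.09 e at the reactant end of the path and C2 with a charge of 0.15 e at the transition state. The nitrogen end shows N8 with a charge of -0.33 e at the reactant end of the path and N8 with a charge of -0.34 e at the transition state.

So where does the saddle point lie between the two ends of the path? The transition state is early.

Only now do we ask about energy. Barriers are counted from the minimum at the reactant end of the path; unless something else is named they are given in enthalpy, in the gas phase, at ωB97M-V/def2-TZVP//B3LYP-D3(BJ)/def2-SVP. How high is the climb to ring closure? The calculation gives a 0.1 kcal/mol barrier in enthalpy above the minimum at the reactant end of the path at ωB97M-V/def2-TZVP//B3LYP-D3(BJ)/def2-SVP in the gas phase.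

And where does the step end, once the ring is closed? It ends with a reaction energy in enthalpy between the minima at the two ends of the path at ωB97M-V/def2-TZVP//B3LYP-D3(BJ)/def2-SVP in the gas phase that comes to -58.9 kcal/mol.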